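Note to self, start from the drawing: `Fc1ccc([N:7]=[N+:2]=[N-:3])cc1.COB(OC)[CH:6]=[CH2:5]>>COB(OC)[C@@H:6]1[N:3]=[N:2][N:7](c2ccc(F)cc2)[CH2:5]1`. N7 carries the aryl ring with fluorine para to the azide, and N3 is the terminal azide nitrogen with nothing on it. C6 carries the boron with its two methoxy groups, and C5 is the bare methylene end of the alkene. As drawn, from left to right, this step is a 1,3-dipolar cycloaddition of an azide to an alkene. N7-C5 forms and N3-C6 forms, so C5-C6 and N2-N7 each drop to a single bond. The ring of the product holds C5, C6, N3, N2 and N7, with boron still on C6 and the aryl ring still on N7.

What should the climb cost? The forecaster reasoned that the two methoxy oxygens would feed the empty orbital on boron, so the alkene should be only weakly activated toward the azide. It reasoned that boron next to C6 would give this orientation little electronic help. And the energy released? The forecaster argued that two new carbon-nitrogen sigma bonds should outweigh the loss of one carbon-carbon pi bond and one azide pi bond.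

Time for numbers. The level is ωB97M-V/def2-TZVP//B3LYP-D3(BJ)/def2-SVP in the gas phase, the energies are given in electronic energy and a barrier is counted from the separated molecules, unless something else is named. The calculation finds a 15.0 kcal/mol barrier in electronic energy above the separated molecules at ωB97M-V/def2-TZVP//B3LYP-D3(BJ)/def2-SVP in the gas phase for this saddle point. As to that height, the blind forecast of 21.0 kcal/mol for the barrier in electronic energy above the separated molecules at ωB97M-V/def2-TZVP//B3LYP-D3(BJ)/def2-SVP in the gas phase turned out 6.0 kcal/mol too high.

Now the kinds of energy, one at a time, same saddle point. Zero-point energy comes in with a 16.1 kcal/mol barrier in electronic energy with zero-point energy above the separated molecules at ωB97M-V/def2-TZVP//B3LYP-D3(BJ)/def2-SVP in the gas phase. Next stands a 15.6 kcal/mol barrier in enthalpy above the separated molecules at ωB97M-V/def2-TZVP//B3LYP-D3(BJ)/def2-SVP in the gas phase. The free energy of activation is the gap in free energy between the saddle point and the separated molecules, for a chosen temperature and standard state. The calculation places it at a 28.6 kcal/mol barrier in free energy (harmonic, 1 atm) above the separated molecules at ωB97M-V/def2-TZVP//B3LYP-D3(BJ)/def2-SVP in the gas phase. Treating the low modes differently yields a 30.1 kcal/mol barrier in free energy (low modes after Grimme, 1 atm) above the separated molecules at ωB97M-V/def2-TZVP//B3LYP-D3(BJ)/def2-SVP in the gas phase. Switching the standard state brings a 26.7 kcal/mol barrier in free energy (harmonic, 1 M) above the separated molecules at ωB97M-V/def2-TZVP//B3LYP-D3(BJ)/def2-SVP in the gas phase. The low-mode version of that is a 28.2 kcal/mol barrier in free energy (low modes after Grimme, 1 M) above the separated molecules at ωB97M-V/def2-TZVP//B3LYP-D3(BJ)/def2-SVP in the gas phase.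

Last knob: the geometries stay fixed and only the energy evaluation gets swapped. The barrier in electronic energy above the separated molecules in the gas phase, always with the saddle point and the minima on both sides as optimised at B3LYP-D3(BJ)/def2-SVP, comes to 8.8 kcal/mol at B3LYP-D3(BJ)/def2-SVP, 12.6 kcal/mol at B3LYP-D3(BJ)/def2-TZVP, 14.4 kcal/mol at M06-2X/6-311+G(d,p) and 15.0 kcal/mol at ωB97M-V/def2-TZVP. Taking the first swap, going from B3LYP-D3(BJ)/def2-SVP to B3LYP-D3(BJ)/def2-TZVP//B3LYP-D3(BJ)/def2-SVP, in electronic energy in the gas phase, raises the barrier, counted from the separated molecules, by 3.8 kcal/mol. For the second one, going from B3LYP-D3(BJ)/def2-SVP to M06-2X/6-311+G(d,p)//B3LYP-D3(BJ)/def2-SVP, in electronic energy in the gas phase, raises the barrier, counted from the separated molecules, by 5.6 kcal/mol.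

Where does the step lead? The path ends at a -25.1 kcal/mol reaction energy in electronic energy between the minima at the two ends of the path at ωB97M-V/def2-TZVP//B3LYP-D3(BJ)/def2-SVP in the gas phase. The geometry's own level has a -21.6 kcal/mol reaction energy in electronic energy between the minima at the two ends of the path at B3LYP-D3(BJ)/def2-SVP in the gas phase. The two sides show a -30.6 kcal/mol reaction energy in electronic energy between the separate, relaxed molecules of the two sides at ωB97M-V/def2-TZVP//B3LYP-D3(BJ)/def2-SVP in the gas phase. The blind forecast of -31.0 kcal/mol for the reaction energy in electronic energy between the separate, relaxed molecules of the two sides at ωB97M-V/def2-TZVP//B3LYP-D3(BJ)/def2-SVP in the gas phase turned out 0.4 kcal/mol too low, which counts as a hit.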